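`COC(=O)[C:6]1=[CH:5]C[CH:3]=[CH:4]1.FC(F)(F)[CH:1]=[O:9]>>COC(=O)[C:6]1=[CH:4][C@@H:3]2C[C@H:5]1[C@@H:1](C(F)(F)F)[O:9]2`

`C[C:6]1=[CH:5]C[CH:3]=[CH:4]1.FC(F)(F)[CH:1]=[O:9]>>C[C:6]1=[CH:4][C@@H:3]2C[C@H:5]1[C@@H:1](C(F)(F)F)[O:9]2`

The two reactions drawn here belong to one class: read from left to right, each is a hetero-Diels-Alder reaction of a diene with a heterodienophile.

Both reactions use the same aldehyde, trifluoroacetaldehyde: its carbonyl carbon C1 carries a trifluoromethyl group and is double-bonded to the oxygen O9. Both use a cyclopentadiene ring, with one double bond between C5 and C6 and another between C3 and C4; a ring methylene links C3 and C5.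

The same two bonds are made in each reaction. C5-C1 forms and C3-O9 forms, so the aldehyde's carbon and oxygen span the two ends of the diene. No bond breaks outright. C1-O9 drops to a single bond, C5-C6 and C4-C3 each drop to a single bond, and C6-C4 rises to a double bond.

The one change is the group on C6, an inner carbon of the diene. In the methoxycarbonyl member, C6 carries a methoxycarbonyl group, a methyl ester joined through its carbonyl carbon. In the methyl member, C6 carries a methyl group. C6 forms no new bond of its own: it stands right next to C5, which bonds to C1, and two bonds away from C3.

Each product is a bridged bicycle holding a ring of six atoms, one of them oxygen. The old ring methylene spans C3 and C5 as a one-carbon bridge, the trifluoromethyl group stays on C1, and the varied group stays on C6.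

The two barriers have one kind of zero: the separated molecules; electronic energy and the gas phase hold for every barrier here; at 1.0 kcal/mol or less a gap counts as too close to call; one set of geometries, from B3LYP-D3(BJ)/def2-SVP, serves both levels.

The methoxycarbonyl member's barrier stands at 8.8 kcal/mol and the methyl member's at 5.6 kcal/mol at B3LYP-D3(BJ)/def2-SVP: the two lie 3.2 kcal/mol apart, and the methyl member has the lower barrier.

At B3LYP-D3(BJ)/def2-TZVP, the methoxycarbonyl member has a barrier of 13.7 kcal/mol and the methyl member one of 10.1 kcal/mol; between the two lies a gap of 3.6 kcal/mol, the methyl member being the lower.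

From B3LYP-D3(BJ)/def2-SVP to B3LYP-D3(BJ)/def2-TZVP the methoxycarbonyl member's barrier moves by +4.9 kcal/mol and the methyl member's by +4.5 kcal/mol: the gap (the methyl member's barrier less the methoxycarbonyl member's) goes from -3.2 kcal/mol to -3.6 kcal/mol and so moves by 0.4 kcal/mol.

Over 509 counted pairs, made of 516 reactions of this class, the median size of a barrier's move is 3.8 kcal/mol, that of a gap's move 0.3 kcal/mol; 0.9 kcal/mol or less holds for eight of ten gaps; among the 357 pairs with a called gap at B3LYP-D3(BJ)/def2-SVP the order is the same at B3LYP-D3(BJ)/def2-TZVP for 334, the other way round for 1 and too close to call for 22; this pair is one of those counted.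

Where a further pair of the class comes in, the estimate of the gap at B3LYP-D3(BJ)/def2-TZVP is the gap at B3LYP-D3(BJ)/def2-SVP, to within 0.9 kcal/mol in eight cases of ten; against a gap's 0.3 kcal/mol, a barrier's own median move is 3.8 kcal/mol: twice as much or more; what is counted is how the change of level carries through a pair, not the error of either level.

Here the gap moves by 0.4 kcal/mol and so lies within the 0.9 kcal/mol that eight of ten keep; the order of the two holds, with the methyl member the lower at B3LYP-D3(BJ)/def2-SVP as at B3LYP-D3(BJ)/def2-TZVP.

How often such an estimate holds was counted on some computed cases of the class; for further cases it may hold less often.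

Each member's transition state is the exo one; the endo paths are not compared here.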